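`O=C1CC[N+:5](=[CH2:2])[N-:3]1.CCOC(=O)[C:4]#[CH:8]`

Two new bonds have to be made, C2-C4 and N3-C8, and both can be read off the reaction as drawn: `O=C1CC[N+:5](=[CH2:2])[N-:3]1.CCOC(=O)[C:4]#[CH:8]>>CCOC(=O)[C:4]1=[CH:8][N:3]2C(=O)CC[N:5]2[CH2:2]1`. As drawn, from left to right, this step is a 1,3-dipolar cycloaddition of an azomethine imine to an alkyne. The partner on the left is a five-membered ring with two neighbouring nitrogens, N3 and N5, and a carbonyl group. N5 carries the positive charge and a double bond out of the ring to the methylene carbon C2. N3 carries the negative charge and has the ring's carbonyl carbon attached. The second partner is a terminal alkyne: C4 bears an ethyl ester group, and C8 bears one hydrogen. The product side holds a single molecule with two five-membered rings that share the nitrogen-nitrogen bond. The new ring runs through C2, C4, C8, N3 and N5. C2-C4 forms between the methylene carbon and the alkyne carbon bearing the ester group. N3-C8 forms between the negatively charged nitrogen and the alkyne carbon bearing the hydrogen. C2-N5 drops to a single bond. C4-C8, drawn triple on the left, is drawn double on the right. N3 and N5 carry no formal charge in the product. No two atoms bonded on the left are parted on the right. A single level serves throughout, B3LYP-D3(BJ)/def2-SVP in the gas phase, for geometries and harmonic frequencies too; for both reaction energies the reactant side's energy is taken off the product side's: a difference between the separate, relaxed molecules of the two sides; in this class two molecules become one. A correction of +4.6 kcal/mol leads from this step's reaction energy of -70.6 kcal/mol in electronic energy to -66.0 kcal/mol with zero-point energy. The correction is a change in zero-point energy, the energy that every vibration keeps even at absolute zero: one molecule made from two has more vibrations than the two had together. Class aside, over 22,029 computed steps in which two molecules become one, none larger than 28 non-hydrogen atoms, around a median of +4.5 kcal/mol, four in five of the corrections lie from +3.4 kcal/mol to +5.6 kcal/mol; for a step whose class is not counted, that gives: electronic reaction energy plus 4.5 kcal/mol, margin 1.1 kcal/mol. That count is mostly of cycloadditions, though, and a whole class of any kind can lie outside its margin. Among 137 counted steps of this class the median correction is +4.4 kcal/mol; +4.0 kcal/mol to +4.7 kcal/mol holds four in five; this step's own correction lies inside that range. The reaction energy with zero-point energy of a further step of this class is estimated by its electronic reaction energy plus 4.4 kcal/mol, the margin being 0.4 kcal/mol (how far that range reaches from its median); the margins told here describe the correction's spread, not the reaction energy's accuracy. On this step, by the count of molecules alone, -70.6 kcal/mol plus 4.5 kcal/mol gives -66.1 kcal/mol, 0.1 kcal/mol from the computed -66.0 kcal/mol: inside the count's margin of 1.1 kcal/mol. With the class's median instead, -70.6 kcal/mol plus 4.4 kcal/mol makes -66.2 kcal/mol, 0.2 kcal/mol away from the computed -66.0 kcal/mol, inside the class's margin of 0.4 kcal/mol; on this step the rule by the count of molecules is the closer of the two. B3LYP-D3(BJ)/def2-SVP puts this step's electronic reaction energy too low: on the same geometries ωB97M-V/def2-TZVP gives -67.6 kcal/mol.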